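`n1(c([nH]c(=O)cn1)=O)-c1cc(c(c(c1)Cl)[C:5](=[CH2:6])C1CCCC1)Cl.C[CH:2]C`

Notes to self on this step. C5 carries two carbon groups: a cyclopentyl ring and an aryl ring with a chlorine on each ring carbon next to the attachment point. C6 is a bare methylene end, double-bonded to C5. On the far side of the aryl ring sits a nitrogen of a six-membered ring with two carbonyl groups. The attacking carbon C2 is the central carbon of the isopropyl radical, with two methyl groups on it.

The step as drawn: `n1(c([nH]c(=O)cn1)=O)-c1cc(c(c(c1)Cl)[C:5](=[CH2:6])C1CCCC1)Cl.C[CH:2]C>>C[CH:2](C)[CH2:6][C:5](c1c(cc(-n2ncc([nH]c2=O)=O)cc1Cl)Cl)C1CCCC1`

In kind, the step is an addition of a carbon radical to the methylene end of a vinyl arene.

C6-C2 forms and C6-C5 becomes a single bond, and in the product C5 is the carbon radical.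

The forecaster reasoned that attack at C6 would avoid the groups on C5 and come easily. It thought the nucleophilic radical should gain a small polar stabilisation from the electron-poor aryl ring. The forecaster argued that the two chlorine atoms would twist the ring out of the alkene plane. It expected this twist to leave the alkene slightly more reactive. It also expected less benzylic delocalisation at C5, with a smaller benefit to barrier and reaction energy alike. The forecaster pictured dispersion attraction in the transition state as a further help to the barrier in electronic energy. For the reaction energy, it reasoned that trading a pi bond for a sigma bond should supply the bulk. Partial radical stabilisation should add to that, while the packed product and the lost alkene substitution should subtract from it.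

Now the numbers. For all that comes next, barriers start from the isolated molecules, in gas-phase electronic energy, except where stated. The neural network potential OrbMol v2 yielded energies and geometries.

The calculation arrives at a barrier that comes to 2.4 kcal/mol above the isolated molecules, in electronic energy. The blind guess of 5.0 kcal/mol for the barrier in electronic energy above the separated molecules proved 2.6 kcal/mol too high. The path was traced from a single starting conformer.

Next, the kind of energy. The low-mode treatment after Grimme gives each vibration an entropy between that of a harmonic oscillator and that of a free rotor, nearer the rotor the softer the vibration, while zero-point energy and enthalpy stay harmonic. Free energy (1 atm, 298 K, Grimme's treatment of low modes) instead of electronic energy raises the barrier from the separated molecules by 14.6 kcal/mol. The saddle point then carries a barrier that comes to 17.0 kcal/mol above the isolated molecules, in free energy.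

From where is the barrier counted, then? Two partners can be taken apart or held together. The electronic barrier is 4.0 kcal/mol higher from the complex of the two partners than from the separated molecules. This second count yields a barrier that comes to 6.4 kcal/mol above the two partners' complex, in electronic energy. Its free-energy counterpart is a barrier that comes to 9.1 kcal/mol above the complex of the two partners, in free energy.

Last, where the step leads. The step has a reaction energy that comes to -28.6 kcal/mol between the separated, relaxed molecules of both sides, in electronic energy. The blind forecast of -24.0 kcal/mol for the reaction energy in electronic energy between the separated, relaxed molecules of the two sides ended up 4.6 kcal/mol too high. It also has a reaction energy that comes to -24.6 kcal/mol between the two end minima (a count that starts at the reactant complex), in electronic energy. The potential imitates ωB97M-V in def2-TZVPD. The energy of the separated reactants was raised by four tenths of a kcal/mol, a shift fitted to DFT on steps of this kind.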